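In the substrate `c1c2n(cc([C:6](c3c4c(cccc4)nc(C)c3)=[CH2:9])c2ccc1OC)C`, C6 carries two ring systems, a quinoline bearing a methyl group and an indole bearing a methyl group on nitrogen and a methoxy group on its benzo ring, and C6 is doubly bonded to the methylene carbon C9. C9 itself carries two hydrogens. In the tert-butyl radical `C[C:8](C)C`, the radical centre C8 bears three methyl groups. The product is `COc1ccc2c(cn(c2c1)C)[C:6](c1c2ccccc2nc(C)c1)[CH2:9][C:8](C)(C)C`. There, C9 is a methylene bridge between C6 and C8, C8 is a quaternary carbon, and the radical centre sits on C6, which carries both ring systems.

What happens here is an addition of a carbon radical to the unsubstituted end of a vinyl arene.

One new bond forms, C9-C8. C9-C6 turns into a single bond. Both of these bonds meet at C9, the carbon with the two hydrogens, and the two ring systems stand on its neighbour C6. The drawn structures leave the geometry of the saddle point open. How close must C8 come to C9 there? And how far has C9-C6 stretched from its length in the substrate?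

The transition state shows C9-C8 of length 2.36 Å at the transition state, set beside C9-C8 measuring 1.55 Å in the path's last minimum. For the carbon-carbon double bond of the substrate, the computation finds C9-C6 at 1.33 Å at the path's reactant end, a C9-C6 distance of 1.36 Å in the transition state and a C9-C6 distance of 1.51 Å at the path's product end.

Two questions on the energy remain: how high is the barrier, and where does the step end? For these energies, counting starts at the two partners' complex, with gas-phase electronic energy. Both energies and geometries are those of OrbMol v2, a neural network potential. The calculation yields a 3.2 kcal/mol barrier. Beside it stands a reaction energy of -32.2 kcal/mol between the two end minima. The start is one located arrangement of the partners, in one conformer, which need not be the lowest. The potential was fitted to ωB97M-V in def2-TZVPD.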